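The cyclopropyl member: `C[Si:4](C)(C)[CH2:3][C:1](C1CC1)=[O:2]>>C[Si:4](C)(C)[O:2][C:1](C1CC1)=[CH2:3]`. The 3,5-difluorophenyl member: `C[Si:4](C)(C)[CH2:3][C:1](c1cc(F)cc(F)c1)=[O:2]>>C[Si:4](C)(C)[O:2][C:1](c1cc(F)cc(F)c1)=[CH2:3]`. The pair shown is made of two reactions of a single class: from left to right as drawn, a 1,3-shift of a silyl group from carbon to oxygen each time.

One change separates the two structures: the group on C1. In the cyclopropyl member that group is a ring of three carbons, attached through one of them. In the 3,5-difluorophenyl member it is a benzene ring of six carbons, also attached through one of them, with a fluorine on each of the two ring carbons meta to the attachment point.

Left-hand side, both members: a ketone, with C1 as the carbonyl carbon and a silyl group, Si4 with its three methyl groups, on the methylene carbon C3. Right-hand side, both members: a silyl enol ether, with that silyl group on the oxygen O2 and C3 as the terminal carbon of the alkene.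

Bond by bond, the same for both: Si4-O2 is new on the right-hand side and Si4-C3 is gone. C3-C1 rises to a double bond, and C1-O2 drops to a single bond.

Now the position of the changed group. It stands on C1 on both sides, which puts it directly on an atom whose bonds change, and C1 is bonded to both O2 and C3. Si4 is two bonds away from C1 on each side. The two fluorines of the 3,5-difluorophenyl member are further off, on ring carbons that touch no atom whose bonds change.

Either member's reaction energy is a difference between the reactant and the product, each at its lowest located minimum: right-hand side less left-hand side; which member has the lower, that is the more negative, reaction energy is said only for differences above 1.0 kcal/mol; the same structures, those optimised in the gas phase, are used in both media; only the medium changes; the reaction energies stay electronic and at B3LYP-D3(BJ)/def2-SVP.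

In the gas phase, -5.8 kcal/mol is computed as the reaction energy of the cyclopropyl member, -7.2 kcal/mol as that of the 3,5-difluorophenyl member; the two differ by 1.4 kcal/mol, with the 3,5-difluorophenyl member the lower.

Taken in a conductor-like polarizable continuum model of acetonitrile, the reaction energy is -3.8 kcal/mol in the cyclopropyl member's case and -5.5 kcal/mol in the 3,5-difluorophenyl member's: a difference of 1.7 kcal/mol, and the 3,5-difluorophenyl member lies lower.

Subtracting the cyclopropyl member's reaction energy from the 3,5-difluorophenyl member's gives the energy of a formal exchange: the 3,5-difluorophenyl member's reaction forwards, the cyclopropyl member's backwards.

The shifts from the gas phase to the conductor-like model of acetonitrile are +2.0 kcal/mol (the cyclopropyl member) and +1.7 kcal/mol (the 3,5-difluorophenyl member); the difference reads -1.4 kcal/mol in the gas phase and -1.7 kcal/mol in the conductor-like model of acetonitrile and so changes by 0.3 kcal/mol.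

In this class, where 196 pairs of 185 reactions are counted, by size, reaction energies shift by 1.9 kcal/mol in the median and differences change by 0.4 kcal/mol; eight in ten differences change by no more than 0.7 kcal/mol; ranking is possible in the gas phase for 145 pairs: in the conductor-like model of acetonitrile the ranking comes out the same in 135, opposite in none, too close to call in 10; this pair is part of that count.

In the case of one more pair from this class, the difference in the conductor-like model of acetonitrile can be put equal to the one in the gas phase, a rule that is off by 0.7 kcal/mol or less eight times out of ten; the lower member stays the lower in 135 of 145 pairs that can be ranked; the 0.4 kcal/mol of a difference compares with 1.9 kcal/mol for a reaction energy on its own: at least double; whether the continuum model is right in itself, these counts do not say.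

The rule, applied to this pair, misses by 0.3 kcal/mol, within the 0.7 kcal/mol allowed; the ranking is the same both times: the 3,5-difluorophenyl member lies lower in the gas phase and in the conductor-like model of acetonitrile.

How often such an estimate holds was counted on some computed cases of the class; for further cases it may hold less often.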